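The ring in which the bonds change is the place to start, and a sceptic wants the step drawn before anything is said of it: `Fc1ccc([N:1]=[N+:6]=[N-:2])cc1.CO/[CH:7]=[CH:8]/C=O>>CO[C@H:7]1[N:2]=[N:6][N:1](c2ccc(F)cc2)[C@@H:8]1C=O`. At the saddle point the reacting atoms N1, N6, N2, C7 and C8 form a ring of five atoms. The carbonyl group on C8 is s-trans there, with its oxygen on the side of its bond to C8 away from the double bond C8-C7.

The step drawn here, read from left to right, is a 1,3-dipolar cycloaddition of an azide to an alkene.

What can be read off the drawing alone? Two bonds form, N1-C8 and N2-C7. C8-C7 drops to a single bond, and so does N1-N6. The fluorinated benzene ring stays on N1, the methoxy group stays on C7, and the aldehyde group stays on C8.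

The drawing holds no energy, so the next thing to ask is where the structures come from. The saddle point and the minima on both sides were optimised at B3LYP-D3(BJ)/def2-SVP, and each other level named below is a single point on those geometries. The level is B3LYP-D3(BJ)/def2-SVP in the gas phase, the energies are given in electronic energy and a barrier is counted from the separated molecules, unless something else is named.

Two questions stay open. What does each other level do to the barrier, and in which direction? And once those shifts are known, what are the barriers and the reaction energies themselves?

Take the levels in the order of their names. What happens with B3LYP/6-31G(d)? With B3LYP-D3(BJ)/def2-SVP as the reference, B3LYP/6-31G(d)//B3LYP-D3(BJ)/def2-SVP gives a barrier, counted from the separated molecules, that is 5.6 kcal/mol higher, in electronic energy in the gas phase. The next name to test is B3LYP/def2-SVP. With B3LYP-D3(BJ)/def2-SVP as the reference, B3LYP/def2-SVP//B3LYP-D3(BJ)/def2-SVP gives a barrier, counted from the separated molecules, that is 7.2 kcal/mol higher, in electronic energy in the gas phase. A sceptic then asks for a different functional: what of PBE0-D3(BJ)/def2-TZVP? With B3LYP-D3(BJ)/def2-SVP as the reference, PBE0-D3(BJ)/def2-TZVP//B3LYP-D3(BJ)/def2-SVP gives a barrier, counted from the separated molecules, that is 3.2 kcal/mol higher, in electronic energy in the gas phase. Two levels remain, and each needs its own answer. What of ωB97X-D/def2-SVP? With B3LYP-D3(BJ)/def2-SVP as the reference, ωB97X-D/def2-SVP//B3LYP-D3(BJ)/def2-SVP gives a barrier, counted from the separated molecules, that is 4.4 kcal/mol higher, in electronic energy in the gas phase. And what of ωB97X-D/def2-TZVP? With B3LYP-D3(BJ)/def2-SVP as the reference, ωB97X-D/def2-TZVP//B3LYP-D3(BJ)/def2-SVP gives a barrier, counted from the separated molecules, that is 8.7 kcal/mol higher, in electronic energy in the gas phase.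

Those are differences, and a difference alone leaves the height of the barrier open. What are the barriers themselves, taken in the same order? Keeping the structures of the saddle point and of the minima on both sides as B3LYP-D3(BJ)/def2-SVP gave them, the barrier in electronic energy above the separated molecules in the gas phase is 18.2 kcal/mol at B3LYP-D3(BJ)/def2-SVP, 23.8 kcal/mol at B3LYP/6-31G(d), 25.4 kcal/mol at B3LYP/def2-SVP, 21.4 kcal/mol at PBE0-D3(BJ)/def2-TZVP, 22.6 kcal/mol at ωB97X-D/def2-SVP and 26.9 kcal/mol at ωB97X-D/def2-TZVP.

One quantity remains: how far apart in energy do the two ends of the step lie? The calculation gives a reaction energy that comes to -16.7 kcal/mol between the separate, relaxed molecules of the two sides, in electronic energy at B3LYP-D3(BJ)/def2-SVP in the gas phase. Next stands a reaction energy that comes to -11.1 kcal/mol between the separate, relaxed molecules of the two sides, in electronic energy at B3LYP/6-31G(d)//B3LYP-D3(BJ)/def2-SVP in the gas phase. Beside it stands a reaction energy that comes to -9.6 kcal/mol between the separate, relaxed molecules of the two sides, in electronic energy at B3LYP/def2-SVP//B3LYP-D3(BJ)/def2-SVP in the gas phase. Then comes a reaction energy that comes to -19.3 kcal/mol between the separate, relaxed molecules of the two sides, in electronic energy at PBE0-D3(BJ)/def2-TZVP//B3LYP-D3(BJ)/def2-SVP in the gas phase. After that stands a reaction energy that comes to -23.6 kcal/mol between the separate, relaxed molecules of the two sides, in electronic energy at ωB97X-D/def2-SVP//B3LYP-D3(BJ)/def2-SVP in the gas phase. The remaining single point yields a reaction energy that comes to -17.4 kcal/mol between the separate, relaxed molecules of the two sides, in electronic energy at ωB97X-D/def2-TZVP//B3LYP-D3(BJ)/def2-SVP in the gas phase.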